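Two molecules and one drawn arrow: `CC(=O)O/[CH:2]=[CH:5]\[CH:3]=[CH2:4].N#C[C:6]#[C:1]C#N>>CC(=O)O[C@H:2]1[CH:5]=[CH:3][CH2:4][C:6](C#N)=[C:1]1C#N`. The forecaster thought straight away of the oxygen on one molecule and the two cyano groups on the other. As drawn, from left to right, this step is a Diels-Alder reaction with an alkyne as the dienophile. Partner A is `[CH2:4]=[CH:3]/[CH:5]=[CH:2]\OC(C)=O`, which bears C2, C3, C4 and C5, and partner B is `N#C[C:6]#[C:1]C#N`, which bears C1 and C6.

I read the drawing before anything else. The four-carbon chain runs C2, C5, C3, C4. C2 carries the ester group. C4 is the methylene end. The alkyne carbons are C1 and C6, and each carries a cyano group. C4-C6 and C2-C1 form. A six-membered ring closes, and it runs C2, C5, C3, C4, C6, C1. C3-C5 rises to a double bond. C4-C3 and C5-C2 drop to single bonds. C6-C1 drops to a double bond. That much I can commit to from the structures alone.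

Now the forecaster's reasoning. The forecaster reasoned that the oxygen would push electron density into the diene and raise its highest occupied orbital. It reasoned that the cyano groups would lower the empty orbital of the alkyne. That pairing should make the step run easily. The ester oxygen would also sit on the inside of the reactive diene, and that should cost some energy. The forecaster expected a barrier set by the balance of those two effects.

Then the two new bonds. The forecaster reasoned that the oxygen would concentrate donor character on the far end, C4. It reasoned that the two cyano groups would play no part in any difference, and that the difference should arise from the diene alone. It expected C4-C6 to be the shorter forming bond and C2-C1 the longer, with C2 lagging at the encumbered end. The forecaster expected a strongly exothermic step and an easy climb, so the transition state should lie early.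

I turn to the calculation and start with the path. Along the path the bonds change in one stage. The saddle point carries a single imaginary frequency of 418i cm-1.

Next I want the height of that saddle point. Before any energy, I fix the terms: unless something else is named, barriers are counted from the separated molecules and given in electronic energy, in the gas phase, at ωB97M-V/def2-TZVP//B3LYP-D3(BJ)/def2-SVP. Two figures answer the question. The first figure is a barrier of 14.2 kcal/mol in electronic energy above the separated molecules at B3LYP-D3(BJ)/def2-SVP in the gas phase. The second figure is a barrier of 19.0 kcal/mol in electronic energy above the separated molecules at ωB97M-V/def2-TZVP//B3LYP-D3(BJ)/def2-SVP in the gas phase. The blind forecast of 15.0 kcal/mol for the barrier in electronic energy above the separated molecules at ωB97M-V/def2-TZVP//B3LYP-D3(BJ)/def2-SVP in the gas phase was 4.0 kcal/mol too low.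

I move to the end of the path. The step closes with a -68.8 kcal/mol reaction energy in electronic energy between the separate, relaxed molecules of the two sides at ωB97M-V/def2-TZVP//B3LYP-D3(BJ)/def2-SVP in the gas phase.

What makes up the barrier? I split the saddle point into its two partners and go back to the first figure. The 17.8 kcal/mol of electronic energy to distort partner A, the 17.6 kcal/mol of electronic energy to distort partner B and the electronic interaction energy of -21.2 kcal/mol between them add up to the barrier of 14.2 kcal/mol in electronic energy above the separated molecules at B3LYP-D3(BJ)/def2-SVP in the gas phase. Set side by side, the electronic distortion energy of partner A at B3LYP-D3(BJ)/def2-SVP in the gas phase, 17.8 kcal/mol, and that of partner B, 17.6 kcal/mol, are about the same.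

Now the frontier orbitals. The gap from the HOMO of partner B to the LUMO of partner A at B3LYP-D3(BJ)/def2-SVP, 7.9 eV, is larger than the gap from the HOMO of partner A to the LUMO of partner B at B3LYP-D3(BJ)/def2-SVP, 2.9 eV.

On to the geometry of the forming bonds. The optimised structure has C4-C6 at 2.20 Å at the transition state. The forecast of 2.15 Å for C4-C6 was 0.05 Å too short, which counts as a hit. For the second new bond I find C2-C1 at 2.39 Å. The forecast of 2.45 Å for C2-C1 was 0.06 Å too long, which counts as a hit. At the end of the path I read C4-C6 at 1.51 Å at the product end of the path and C2-C1 at 1.51 Å.

I look at the motion across the saddle point. C4-C6 makes up 56% of the stretching of the two forming bonds in the imaginary mode, and C2-C1 makes up 44% of the stretching of the two forming bonds in the imaginary mode.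

Charge and bond order come next. The bond orders are of Wiberg's kind, in the IAO basis and the charges are IAO charges, at B3LYP-D3(BJ)/def2-SVP. Partner A has given up 0.27 e of charge at the transition state, and partner B has taken up 0.27 e of charge at the transition state.

I check the bonds of the old skeleton at the saddle point. The chain shows a C3-C5 bond order of 1.36 at the transition state, a C4-C3 bond order of 1.50 and a C5-C2 bond order of 1.48. The alkyne bond stands at a C6-C1 bond order of 2.19.

How far have the forming bonds come? I read a C4-C6 bond order of 0.34 and a C2-C1 bond order of 0.24. C4-C6 has made 33% of its change in bond order, and C2-C1 has made 24% of its change in bond order. The two forming bonds have made 29% of their change in bond order on average. The blind forecast that the transition state would be early holds: the transition state is early.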